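`C=N/[C:6](=[N:7]/[H])[CH:3](C)[CH:1]=[O:2]`

The bonds that change lie on a ring of six atoms at the saddle point: O2, C1, C3, C6, N7 and H7. In the reactant `C=N/[C:6](=[N:7]/[H])[CH:3](C)[CH:1]=[O:2]` five of these are joined in a chain, from the aldehyde oxygen O2 through C1 and C3 to the imine carbon C6 and its nitrogen N7, and H7 sits on N7.

What must happen for `C=N[C:6]#[N:7]` and `C/[CH:3]=[CH:1]\[OH:2]` to come out? O2-H7 forms, while H7-N7 and C3-C6 break. Within the fragments, C6-N7 rises to a triple bond, C1-C3 rises to a double bond, and C1-O2 drops to a single bond. One molecule becomes two, a cyano compound and an enol.

How high is the saddle point of this step? Before any energy the convention is needed: the level is B3LYP-D3(BJ)/def2-SVP in the gas phase and the energies are given in electronic energy, unless something else is named; a barrier is counted from the minimum at the reactant end of the path. The saddle point and the minima on both sides were optimised at that level, and there the climb comes out as a 39.5 kcal/mol barrier in electronic energy above the minimum at the reactant end of the path at B3LYP-D3(BJ)/def2-SVP in the gas phase. For the products next to the reactant, the same calculation yields a 20.5 kcal/mol reaction energy in electronic energy between the minima at the two ends of the path at B3LYP-D3(BJ)/def2-SVP in the gas phase.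

What is left when the dispersion term is taken away and everything else is kept? A single point then yields a 40.4 kcal/mol barrier in electronic energy above the minimum at the reactant end of the path at B3LYP/def2-SVP//B3LYP-D3(BJ)/def2-SVP in the gas phase. Across the step it finds a 17.7 kcal/mol reaction energy in electronic energy between the minima at the two ends of the path at B3LYP/def2-SVP//B3LYP-D3(BJ)/def2-SVP in the gas phase. As for the size of the term's effect, at B3LYP-D3(BJ)/def2-SVP, in electronic energy, the D3(BJ) dispersion term moves the barrier, counted from the minimum at the reactant end of the path, by 0.9 kcal/mol, which counts as about the same.

What does the third level say on the same structures? Its single points return a 46.5 kcal/mol barrier in electronic energy above the minimum at the reactant end of the path at ωB97M-V/def2-TZVP//B3LYP-D3(BJ)/def2-SVP in the gas phase. Between the ends of the path they give a 20.9 kcal/mol reaction energy in electronic energy between the minima at the two ends of the path at ωB97M-V/def2-TZVP//B3LYP-D3(BJ)/def2-SVP in the gas phase. How does this barrier stand against the one at the geometry's own level? Here, in electronic energy in the gas phase, the change from B3LYP-D3(BJ)/def2-SVP to ωB97M-V/def2-TZVP//B3LYP-D3(BJ)/def2-SVP raises the barrier, counted from the minimum at the reactant end of the path, by 7.0 kcal/mol.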